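`[CH3:5][OH:9].Fc1ccc([C:1](C2CC2)=[O:8])cc1>>[CH2:5]=[O:9].Fc1ccc([C@H:1](C2CC2)[OH:8])cc1`

`[CH3:5][OH:9].CC(C)C[C:1](C1CC1)=[O:8]>>[CH2:5]=[O:9].CC(C)C[C@@H:1](C1CC1)[OH:8]`

The two reactions shown share their class: either one, taken from left to right as drawn, is an uncatalysed transfer of two hydrogens from an alcohol to a carbonyl group.

The single change between the two structures is the group on C1: a 4-fluorophenyl ring in the 4-fluorophenyl member, an isobutyl chain in the isobutyl member. On the left-hand side of each reaction stand methanol, with H5 on C5 and H9 on O9, and a ketone, whose carbonyl carbon C1 is double-bonded to O8 and carries a cyclopropyl ring beside the changed group. On the right-hand side stand formaldehyde and a secondary alcohol. The bond changes are the same in both members. The right-hand side has two bonds that the left-hand side lacks, H5-C1 and H9-O8, and H5-C5 and O9-H9 are gone. C5-O9 rises to a double bond, and C1-O8 drops to a single bond. On both sides the changed group sits directly on C1, an atom whose bonds change, joined through a ring carbon in the 4-fluorophenyl member and through a methylene carbon in the isobutyl member. The fluorine stands para to that ring carbon; the two methyl groups stand on the carbon next to that methylene carbon.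

A reaction energy is, for both members, the difference between the separate, relaxed molecules of the two sides, left-hand side subtracted from right-hand side; the four numbers rest on the structures optimised at B3LYP-D3(BJ)/def2-SVP; lower means further towards the negative; at 1.0 kcal/mol or less apart, two reaction energies are too close to call; the four reaction energies are electronic energies, computed for the gas phase.

At B3LYP/def2-SVP the 4-fluorophenyl member shows a reaction energy of 15.3 kcal/mol, the isobutyl member one of 14.2 kcal/mol; the isobutyl member's reaction energy is the lower of the two, by 1.1 kcal/mol.

The 4-fluorophenyl member has a reaction energy of 14.1 kcal/mol at B3LYP-D3(BJ)/def2-SVP, the isobutyl member one of 13.2 kcal/mol; neither is named as the lower, since 0.9 kcal/mol is too close to call.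

The difference, the isobutyl member's reaction energy less the 4-fluorophenyl member's, is what a formal exchange would cost or give: the isobutyl member's reaction forwards together with the 4-fluorophenyl member's backwards.

The shifts from B3LYP/def2-SVP to B3LYP-D3(BJ)/def2-SVP are -1.2 kcal/mol (the 4-fluorophenyl member) and -1.0 kcal/mol (the isobutyl member); the difference was -1.1 kcal/mol and becomes -0.9 kcal/mol: a change of 0.2 kcal/mol.

Within the class (249 counted pairs from 225 reactions), a reaction energy shifts by 0.6 kcal/mol in the median, a difference by 0.2 kcal/mol (sizes only); eight in ten differences change by 0.4 kcal/mol at most; ranking is possible at B3LYP/def2-SVP for 162 pairs: at B3LYP-D3(BJ)/def2-SVP the ranking comes out the same in 152, opposite in none, too close to call in 10; this pair is part of that count.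

If the pair is a new one of this class, carry the difference at B3LYP/def2-SVP over unchanged; eight times out of ten the difference at B3LYP-D3(BJ)/def2-SVP lies within 0.4 kcal/mol of that; in 152 of the 162 ranked pairs the lower member stays the same; the 0.2 kcal/mol of a difference compares with 0.6 kcal/mol for a reaction energy on its own: at least double; the counts compare one setting with the other and give no verdict on either level.

Carried over unchanged, this pair's difference would be off by 0.2 kcal/mol, within the 0.4 kcal/mol allowed; the isobutyl member lies lower at B3LYP/def2-SVP, while at B3LYP-D3(BJ)/def2-SVP no lower member can be named.

How often such an estimate holds was counted on some computed cases of the class; for further cases it may hold less often.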